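How far along its path does the saddle point of this step lie, and does the step go with the others of its kind?

Let us begin at the reactant end of the path, before any bond has started to change. The step as drawn runs `[CH2:8]=[N+:7]=[N-:1].CC[CH:4]=[S:6]>>CC[C@H:4]1[N:1]=[N:7][CH2:8][S:6]1`. The step drawn here, read from left to right, is a 1,3-dipolar cycloaddition of a diazo compound to a thiocarbonyl group.

At this end there are two separate molecules. The one on the left is diazomethane, a chain of three heavy atoms: C8 at one end, N7 in the middle and N1 at the other end. C8 carries two hydrogens and no other group. N7 carries the formal positive charge and N1 the formal negative charge, and C8-N7 and N7-N1 are both drawn as double bonds. The second molecule is the thioaldehyde propanethial. C4 is double-bonded to S6, and C4 carries one hydrogen and an ethyl group. S6 carries no other atom. Hydrogens aside, the ethyl group is the one substituent on any reacting atom in this step, and its methylene carbon is the neighbour of C4.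

Now ask what has to happen on the way to the product. Each end of the three-atom chain has to meet one atom of the thiocarbonyl group. C8 meets S6, and the new bond C8-S6 forms. N1 meets C4, and the new bond N1-C4 forms. So two bonds form, and no bond breaks outright. C8-N7 drops to a single bond, and S6-C4 drops to a single bond. N7-N1 is drawn as a double bond on both sides of the arrow. The product carries no formal charges.

Walk round the product and you pass C4, N1, N7, C8 and S6, then come back to C4: a ring of five atoms. C4 keeps its hydrogen and its ethyl group and is bonded to N1 and S6, four different neighbours, and the product is drawn with one configuration at this centre. C8 keeps its two hydrogens and is now bonded to N7 and S6. N1 and N7 carry no substituent. Between the two ends of the path lies the saddle point, where the reacting atoms C8, N7, N1, C4 and S6 form a ring of five atoms.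

Energies are electronic, at B3LYP-D3(BJ)/def2-SVP in the gas phase, counted from the complex of the two partners; how far a bond has come means the share made of its change in Wiberg bond order between the path's two ends. 6.2 kcal/mol is the barrier, -27.6 kcal/mol the reaction energy. The saddle point in numbers: C8-S6 2.47 Å (bond order 0.33) and N1-C4 2.29 Å (bond order 0.30). 30%: so far, on the mean, the two forming bonds have come at the saddle point; over 49 steps of the class, computed alike, the median is 31%, and the middle eight tenths run from 27% to 37%: this step lies inside that span. Up to a reaction energy of -23.1 kcal/mol, their median, these steps make up the more downhill half, with saddle points at a median of 28%; the other half at 36%: in this class the bonds have come less far at the saddle points of the more downhill steps; this step is of the more downhill half. Beside two other classes computed alike, from the most downhill on, each with its median reaction energy and the median of how far the bonds have come at its saddle points: 222 steps of the kind a Curtius rearrangement: -47.6 kcal/mol, 34%; this step's own class, 49 steps: -23.1 kcal/mol, 31%; 110 steps of the kind a Chugaev elimination: +5.0 kcal/mol, 46%. On a next step of this step's class allow for 6 points to either side of the class's median: eight of ten or more of its steps lie within that; less far the more downhill that next step is. This step's reaction energy is better taken from ωB97M-V/def2-TZVP, which on the same geometries gives -34.7 kcal/mol. At ωB97M-V/def2-TZVP the median reaction energy for this step's class would be about -31 kcal/mol in place of -23.1 kcal/mol. At ωB97M-V/def2-TZVP the median reaction energy for the Curtius rearrangement would be about -56 kcal/mol in place of -47.6 kcal/mol.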